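`C=CC[N:2]=[N+:1]=[N-:3].C[C:8](C(=O)C(F)(F)F)=[CH2:9]`

Question: what does this step do to its atoms and bonds, and what correction applies to its reaction energy?

The ring of atoms in which the bonds change runs N2, N1, N3, C9, C8 in the product of `C=CC[N:2]=[N+:1]=[N-:3].C[C:8](C(=O)C(F)(F)F)=[CH2:9]>>C=CC[N:2]1[N:1]=[N:3][CH2:9][C@:8]1(C)C(=O)C(F)(F)F`. The step drawn here, read from left to right, is a 1,3-dipolar cycloaddition of an azide to an alkene.

The left side holds two molecules. One is allyl azide, `C=CC[N:2]=[N+:1]=[N-:3]`, a chain of three nitrogens: N2 carries the allyl group, N1 stands in the middle with the formal plus charge, and N3 is the end atom with the formal minus charge. The other is `[CH2:9]=[C:8](C)C(=O)C(F)(F)F`, a ketone whose carbon-carbon double bond joins C8 to the methylene end, C9. C8 bears a methyl group and the trifluoroacetyl group.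

The right side holds one molecule, `C=CC[N:2]1[N:1]=[N:3][CH2:9][C@:8]1(C)C(=O)C(F)(F)F`. Two bonds are new. N2-C8 forms between the nitrogen that carries the allyl group and the substituted alkene carbon, and N3-C9 forms between the end nitrogen and the methylene carbon. C8-C9 drops to a single bond, and N2-N1 drops to a single bond. The nitrogen-nitrogen double bond drawn in the product lies between N1 and N3, and neither of these atoms carries a formal charge there. No bond is drawn as broken outright. C8 is drawn with one defined configuration in the product.

Each reaction energy is the difference between the separate, relaxed molecules of the two sides: what the product side has, less what the reactant side has; the class is one in which two molecules become one; the geometries, the harmonic frequencies and the energies all come from one level, B3LYP-D3(BJ)/def2-SVP in the gas phase. A correction of +3.6 kcal/mol leads from this step's reaction energy of -25.6 kcal/mol in electronic energy to -22.0 kcal/mol with zero-point energy. Zero-point energy is what vibrations hold even at absolute zero; two molecules end as one, so free motion has turned into further vibrations, and the product side holds more zero-point energy. Leaving the class aside and counting all 22,029 computed steps in which two molecules become one, none larger than 28 non-hydrogen atoms, around a median of +4.5 kcal/mol, four in five of the corrections lie from +3.4 kcal/mol to +5.6 kcal/mol; so a step of no known class is estimated by its electronic reaction energy plus 4.5 kcal/mol, with 1.1 kcal/mol as the margin. That margin comes from the classes counted, most of them cycloadditions, and holds less often outside them. In this one class 636 steps are counted: median correction +4.0 kcal/mol, four fifths of them between +3.6 kcal/mol and +4.5 kcal/mol; this step lies at the lower end of that range. Knowing the class sharpens the estimate: add 4.0 kcal/mol to the electronic reaction energy of a further step to reach the one with zero-point energy, margin 0.5 kcal/mol, that range's farthest reach from its median; the two margins come from how far the corrections scatter; the error of the level itself is in neither. This step by the coarser rule: -21.1 kcal/mol, against -22.0 kcal/mol from the calculation, a gap of 0.9 kcal/mol, inside that rule's margin of 1.1 kcal/mol. By the class's rule the estimate is -25.6 kcal/mol plus 4.0 kcal/mol, or -21.6 kcal/mol: a gap of 0.4 kcal/mol to the computed -22.0 kcal/mol, inside that rule's margin of 0.5 kcal/mol; on this step the class's rule is the closer of the two.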